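On seeing `[CH2:2]=[NH+:3][CH2-:5].C/[CH:6]=[CH:4]\OC(F)(F)F>>C[C@H:6]1[CH2:2][NH:3][CH2:5][C@H:4]1OC(F)(F)F`, the forecaster thought first of the alkene, which it judged close to electroneutral and only mildly polarized. As drawn, from left to right, this step is a 1,3-dipolar cycloaddition of an azomethine ylide to an alkene. Partner A is `[CH2:2]=[NH+:3][CH2-:5]`, which bears C2, N3 and C5, and partner B is `C/[CH:6]=[CH:4]\OC(F)(F)F`, which bears C4 and C6.

Before trusting any thought about this step, what can be read from the drawing alone? Partner A carries a formal positive charge on N3 and a formal negative charge on C5, and N3 stands between the two carbon ends. Partner B has its methyl group on C6 and its trifluoromethoxy group on C4. C2-C6 and C5-C4 must form, C2-N3 and C6-C4 drop to single bonds, and a five-membered ring closes around N3.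

What would the climb to that ring cost? The forecaster reasoned that the barrier would come mainly from two costs: the loss of delocalization in partner A and the bending of the two alkene carbons. It expected the disubstituted alkene to offer some resistance of its own. It also expected the oxygen substituent to remove the strong polarization that would lower a barrier. The forecaster concluded that these costs would fix the height of the climb from the separated molecules.

What about the shape at the top of that climb? The forecaster reasoned that C2 and C5 would be equivalent ends of the dipole. It expected any difference between the new bonds to come from the alkene alone. The forecaster judged that C4, with its oxygen, would carry partial charge less well than C6. It therefore expected C2-C6 to be somewhat shorter than C5-C4 at the transition state, with only a small difference between them. Finally, the forecaster reasoned that a strongly exothermic ring closure would place the transition state early.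

Each of these claims now needs a number, and any height first needs a stated meaning. Here the level is ωB97M-V/def2-TZVP//B3LYP-D3(BJ)/def2-SVP in the gas phase, energies are told in electronic energy and a barrier is measured from the separated molecules, save where something else is named. What is at stake across the whole step? The calculation assigns it a reaction energy of -74.0 kcal/mol at ωB97M-V/def2-TZVP//B3LYP-D3(BJ)/def2-SVP in the gas phase, in electronic energy, between the separate, relaxed molecules of the two sides. How high is the pass, then, once the partners have met? The climb from that meeting point is a 4.9 kcal/mol barrier at ωB97M-V/def2-TZVP//B3LYP-D3(BJ)/def2-SVP in the gas phase, in electronic energy, above the complex of the two partners. And from the very start of the reaction? Next comes a 1.0 kcal/mol barrier at ωB97M-V/def2-TZVP//B3LYP-D3(BJ)/def2-SVP in the gas phase, in electronic energy, above the separated molecules. The blind forecast of 13.5 kcal/mol for the barrier in electronic energy above the separated molecules at ωB97M-V/def2-TZVP//B3LYP-D3(BJ)/def2-SVP in the gas phase came out 12.5 kcal/mol too high.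

What does it take to bring the partners into shape for the pass? The electronic distortion energy of partner A at B3LYP-D3(BJ)/def2-SVP in the gas phase, 5.4 kcal/mol, and that of partner B, 6.3 kcal/mol, are about the same. What do the reshaped partners offer each other there? The calculation reports an electronic interaction energy of -12.9 kcal/mol between the two distorted partners at the transition state at B3LYP-D3(BJ)/def2-SVP in the gas phase. Which pair of frontier orbitals faces the narrower gap? The gap from the HOMO of partner A to the LUMO of partner B at B3LYP-D3(BJ)/def2-SVP, 4.5 eV, is smaller than the gap from the HOMO of partner B to the LUMO of partner A at B3LYP-D3(BJ)/def2-SVP, 7.1 eV.

Now the geometry, one new bond at a time. How far apart are the first pair of carbons at the saddle point? The optimised structure has C2-C6 at 2.46 Å at the transition state. The forecast of 2.22 Å for C2-C6 came out 0.24 Å too short. And the second pair? That structure places C5-C4 at 2.49 Å. The forecast of 2.30 Å for C5-C4 came out 0.19 Å too short. Can the two be told apart? C2-C6 at the transition state, 2.46 Å, and C5-C4, 2.49 Å, are about the same. How much of the approach is still to come? The ring closes with C2-C6 at 1.54 Å at the product end of the path and C5-C4 at 1.55 Å.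

A distance alone leaves open how much bonding exists at the saddle point, and a second measure is needed. Bond orders are Wiberg bond orders in the IAO basis and charges are IAO charges, at B3LYP-D3(BJ)/def2-SVP. The new bonds show C2-C6 with a bond order of 0.25 at the transition state and C5-C4 with a bond order of 0.24. Among the bonds already drawn in the partners, the same structure has C2-N3 with a bond order of 1.34, C6-C4 with a bond order of 1.64 and N3-C5 with a bond order of 1.36.

Do the two new bonds move as one? Along the path C2-C6 and C5-C4 change together, with a synchronicity of 0.97 at the transition state. Is there any resting place on the way? The path has a single stage. One question remains: how far has the pair come by the top of the pass? On average the two forming bonds stand at 23% of their change in bond order at the transition state. The blind forecast that the transition state would be early holds: this is an early transition state.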